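`Fc1ccccc1[CH2:4][CH2:2][O:3][CH:5]=[O:9]>>[OH:9][CH:5]=[O:3].Fc1ccccc1[CH:4]=[CH2:2]`

`COC(=O)c1ccc([CH2:4][CH2:2][O:3][CH:5]=[O:9])cc1>>COC(=O)c1ccc([CH:4]=[CH2:2])cc1.[O:3]=[CH:5][OH:9]`

Read from left to right, both reactions drawn here are of one class: each is an ester pyrolysis (syn elimination of an acid from a carboxylic or carbonic ester).

The 2-fluorophenyl member and the 4-(methoxycarbonyl)phenyl member share the same working end: a two-carbon chain on a benzene ring, capped as a formate ester. C4 is the chain carbon joined to the ring, and it carries H4. C2 is the next carbon along, and it carries O3. O3 is the ester oxygen, joined to the formyl carbon C5, and O9 is the carbonyl oxygen on C5. Both members make and break the same bonds. H4 passes from C4 to O9: H4-C4 breaks and H4-O9 forms. C2-O3 breaks in the same step. C4-C2 rises to a double bond, O3-C5 rises to a double bond, and C5-O9 drops to a single bond. The reacting atoms form a ring of six atoms: C4, C2, O3, C5, O9 and H4. The one thing changed is the aryl group on C4, an atom whose bond to H4 breaks. In the 2-fluorophenyl member that ring bears a fluorine on the ring carbon next to the one joined to C4. In the 4-(methoxycarbonyl)phenyl member it bears the methoxycarbonyl group on the ring carbon opposite the one joined to C4. Each member gives formic acid and a styrene that keeps the member's ring, substituent included.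

Two barriers that lie 1.0 kcal/mol or less apart count as too close to call; a barrier means, for both members, the height above the reactant at its lowest located minimum; all barriers here are electronic energies from one level, B3LYP-D3(BJ)/def2-SVP; the energies in both media rest on the geometries optimised in the gas phase.

For the 2-fluorophenyl member the barrier in the gas phase is 46.7 kcal/mol, for the 4-(methoxycarbonyl)phenyl member it is 45.1 kcal/mol; the 4-(methoxycarbonyl)phenyl member's is the lower by 1.6 kcal/mol.

In a conductor-like polarizable continuum model of acetonitrile the calculation gives 46.5 kcal/mol for the 2-fluorophenyl member and 45.1 kcal/mol for the 4-(methoxycarbonyl)phenyl member: the two lie 1.4 kcal/mol apart, and the 4-(methoxycarbonyl)phenyl member has the lower barrier.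

From the gas phase to the conductor-like model of acetonitrile the 2-fluorophenyl member's barrier moves by -0.2 kcal/mol and the 4-(methoxycarbonyl)phenyl member's by 0.0 kcal/mol; taken as the 4-(methoxycarbonyl)phenyl member's barrier less the 2-fluorophenyl member's, the gap is -1.6 kcal/mol in the gas phase and -1.4 kcal/mol in the conductor-like model of acetonitrile, a move of 0.2 kcal/mol.

For the 195 pairs counted in this class, which 216 reactions make up, a barrier's move has a median size of 0.6 kcal/mol, a gap's move one of 0.6 kcal/mol, and eight of ten gaps move by no more than 1.4 kcal/mol; the order that is called in the gas phase, in 136 pairs, stands in the conductor-like model of acetonitrile in 129, is turned round in none and is too close to call in 7; the count takes in this pair too.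

If a further pair of this class is in question, the gap in the conductor-like model of acetonitrile is usually found within 1.4 kcal/mol of the gap in the gas phase; the barriers themselves move no further in this class: 0.6 kcal/mol in the median against 0.6 kcal/mol; how true the continuum model is lies outside these numbers.

With 0.2 kcal/mol, the move of this pair's gap lies within the allowance of 1.4 kcal/mol; the 4-(methoxycarbonyl)phenyl member has the lower barrier in the gas phase and in the conductor-like model of acetonitrile alike: the order holds.

How often such an estimate holds was counted on some computed cases of the class; for further cases it may hold less often.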